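The question is which bonds change in the step `Fc1ccccc1[C:6]#[CH:4].C[BH:3]C>>C[B:3](C)/[CH:4]=[CH:6]/c1ccccc1F`, and how far its reaction energy is corrected. On the left side stand two molecules. One is the terminal alkyne `[CH:4]#[C:6]c1ccccc1F`, with C4 as its end carbon and C6 as its inner carbon; C6 bears a benzene ring that carries fluorine ortho to the alkyne. The other is the borane `C[BH:3]C`, whose boron atom B3 carries two methyl groups and the hydrogen H3. As drawn, from left to right, this step is a hydroboration of an alkyne by a free monomeric borane, boron and hydrogen adding to one side over four centres. On the right side stands one molecule, the alkenylborane `C[B:3](C)/[CH:4]=[CH:6]/c1ccccc1F`. One new bond is C4-B3, which joins boron to the end carbon of the alkyne. The other new bond is C6-H3, which places the hydrogen from boron on the inner carbon, the one bearing the ring. The B3-H3 bond is lost. C4-C6, drawn as a triple bond on the left, is drawn as a double bond on the right. Boron stands on the carbon that bears no ring. In the product as drawn, B3 and the ring lie on opposite sides of the C4-C6 double bond, and B3 and H3 lie on the same side. Each reaction energy is the difference between the separate, relaxed molecules of the two sides: what the product side has, less what the reactant side has; everything here is at B3LYP-D3(BJ)/def2-SVP in the gas phase, the geometries and harmonic frequencies too; the class is one in which two molecules become one; 298.15 K, every species an ideal gas at 1 atm. The electronic reaction energy of this step, -56.5 kcal/mol, becomes -41.2 kcal/mol in free energy: the correction amounts to +15.3 kcal/mol. The entropy term alone comes to +11.2 kcal/mol: the product is one molecule where two moved and turned freely, and that motion is now vibration; beside the entropy term stands +4.1 kcal/mol of zero-point energy and thermal enthalpy. Over 22,021 computed steps of every class in which two molecules become one (up to 28 non-hydrogen atoms), the corrections centre on a median of +18.1 kcal/mol, with four in five between +16.1 kcal/mol and +19.7 kcal/mol; a step of an unknown class can go by this: add 18.1 kcal/mol to its electronic reaction energy, give or take 2.0 kcal/mol. That count is mostly of cycloadditions, though, and a whole class of any kind can lie outside its margin, often at about 15 kcal/mol. Narrowed to this class (104 counted steps) the median correction is +15.4 kcal/mol and four in five fall between +13.8 kcal/mol and +16.6 kcal/mol; the step told here stands inside that range. To estimate the reaction energy in free energy of a further step of this class, add 15.4 kcal/mol to its electronic reaction energy and allow 1.6 kcal/mol (how far that range reaches from its median); neither margin says how accurate a reaction energy is at this level: each measures the spread of the correction. This step by the coarser rule: -38.4 kcal/mol, against -41.2 kcal/mol from the calculation, a gap of 2.8 kcal/mol, outside that rule's margin of 2.0 kcal/mol. With the class known, -56.5 kcal/mol plus 15.4 kcal/mol comes to -41.1 kcal/mol, which leaves 0.1 kcal/mol to the computed -41.2 kcal/mol, inside the class's margin of 1.6 kcal/mol; on this step the class's rule is the closer of the two.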